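`C/[N:5]=[N+:6](\C)[N-:3]c1ccc(Br)cc1.C[C:1]#[CH:2]`

Start with the ring of five atoms in which the bonds change: N5, N6, N3, C1 and C2. Here is the reaction as drawn, and I want you to find those five atoms in it yourself: `C/[N:5]=[N+:6](\C)[N-:3]c1ccc(Br)cc1.C[C:1]#[CH:2]>>C[N:5]1[N:6](C)[N:3](c2ccc(Br)cc2)[C:1](C)=[CH:2]1`. On the left you have two molecules. One is `C/[N:5]=[N+:6](\C)[N-:3]c1ccc(Br)cc1`, a chain of three nitrogen atoms, N5, N6 and N3. N5 carries a methyl group, and so does N6, the atom with the formal positive charge. N3 has the formal negative charge and carries the bromophenyl ring. The other is `[CH:2]#[C:1]C`, where C1 carries a methyl group and C2 carries a hydrogen, with a triple bond between them.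

As drawn, from left to right, this step is a 1,3-dipolar cycloaddition of an azimine to an alkyne.

Now look at the right side, `C[C:1]1=[CH:2][N:5](C)[N:6](C)[N:3]1c1ccc(Br)cc1`. Two new bonds are drawn there, N5-C2 and N3-C1. The product has a ring of five atoms, three nitrogen and two carbon. N5-N6, drawn double on the left, drops to a single bond, and C2-C1 goes from a triple bond to a double bond. You will also see that N6 and N3 carry no formal charge in the product.

The drawing leaves two things open for you: the place of the transition state on the path, and its height. Let me fix two conventions for what comes. Energies are given in electronic energy at B3LYP-D3(BJ)/def2-SVP in the gas phase, unless something else is named, and a barrier is counted from the complex of the two partners. By bond order is meant the Wiberg bond order in the IAO basis, by charge the IAO charge. The path has a single stage. From here on, keep your eye on N5-C2 and N3-C1.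

Where does the transition state lie? The transition state comes at 45% of the stretch of the path in which the bonds change. Is that early or late? Judged by how far the bond changes have come, the transition state is early. How high does it stand? You get a barrier in electronic energy above the complex of the two partners at B3LYP-D3(BJ)/def2-SVP in the gas phase that comes to 21.5 kcal/mol. Beside it stands a barrier in electronic energy above the complex of the two partners at ωB97M-V/def2-TZVP//B3LYP-D3(BJ)/def2-SVP in the gas phase that comes to 24.3 kcal/mol.

What do N5-C2 and N3-C1 look like at that point? 45% into the stretch of the path in which the bonds change, the electronic energy at B3LYP-D3(BJ)/def2-SVP in the gas phase stands at 21.5 kcal/mol above the complex of the two partners; N5-C2 is 2.00 Å long (bond order 0.41), N3-C1 is 2.24 Å long (0.30). Now follow the path on and look at N5-C2 and N3-C1 again: 73% into that stretch the energy stands at 7.2 kcal/mol; N5-C2 is 1.65 Å long (bond order 0.85), N3-C1 is 1.97 Å long (0.64). At 73% of that stretch the path is not yet at its end: the energy there lies 53.7 kcal/mol above the minimum at the product end of the path. The step has a reaction energy in electronic energy between the minima at the two ends of the path at B3LYP-D3(BJ)/def2-SVP in the gas phase that comes to -46.5 kcal/mol.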